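`CC(C)[C:2](C)=[O+:3][BH3-:7]`

Reading the drawing: C2 bears a methyl and an isopropyl group and is double-bonded to O3, and O3 holds the boron atom B7, which carries H7 and two further hydrogens: `CC(C)[C:2](C)=[O+:3][BH3-:7]>>CC(C)[C@@H:2](C)[O:3][BH2:7]`. The step drawn here, read from left to right, is a hydride shift from boron to carbon in the Lewis adduct of a borane and a carbonyl compound. On the left stands one molecule, methyl isopropyl ketone with borane attached at its oxygen, drawn with a formal plus on O3 and a formal minus on B7. On the right stands one molecule too, an alkoxyborane, with O3 joining the carbon skeleton to a B7 that has two hydrogens left. Neither formal charge remains on that side. The new bond is C2-H7. B7-H7 breaks in the same step. C2-O3 drops to a single bond. C2 now bears four different groups, and the product is drawn as one enantiomer, with a defined configuration at C2. In this class one molecule becomes another; for both reaction energies the reactant side's energy is taken off the product side's: a difference between the reactant and the product, each at its lowest located minimum; the level is B3LYP-D3(BJ)/def2-SVP in the gas phase, for geometries and harmonic frequencies too; each species counts as an ideal gas at 1 atm, 298.15 K. The electronic reaction energy of this step, -31.6 kcal/mol, becomes -28.8 kcal/mol in free energy: the correction amounts to +2.8 kcal/mol. By itself the entropy term is +0.5 kcal/mol: no molecule is gained or lost, so little free motion is traded for vibration or back; zero-point energy and thermal enthalpy make up the other +2.3 kcal/mol of the correction. For the 14,077 computed steps of whatever class in which one molecule becomes another, the largest with 26 non-hydrogen atoms, the correction has a median of 0.0 kcal/mol, and four in five lie between -1.7 kcal/mol and +2.8 kcal/mol; where no class is known, nothing is added to the electronic reaction energy; keep a margin of 2.8 kcal/mol. Set apart as this class, 253 counted steps show a median correction of +2.8 kcal/mol, with +1.7 kcal/mol to +3.7 kcal/mol for four in five; this step's own correction lies inside that range. On a further step of the class the estimate of the reaction energy in free energy is its electronic reaction energy plus 2.8 kcal/mol, give or take 1.1 kcal/mol (how far that range reaches from its median); both margins are on the correction between the two kinds of energy, neither on the level's own error. Here the rule by the count of molecules leaves -31.6 kcal/mol as it stands, and the calculation gives -28.8 kcal/mol: a gap of 2.8 kcal/mol, inside that rule's margin of 2.8 kcal/mol. The class's rule on this step: -31.6 kcal/mol plus 2.8 kcal/mol gives -28.8 kcal/mol, which is the computed value to the tenth; the nearer estimate is the class's.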